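`C[C:4](C)=[N:2]/[C:5](O)=[CH:8]\C`

Four atoms carry everything that changes here: C4, N2, C5 and C8, and at the saddle point they form a ring of four reacting atoms. What do the drawn structures say about them? The reactant `C[C:4](C)=[N:2]/[C:5](O)=[CH:8]\C` is an open chain. C4 bears two methyl groups and is doubly bonded to N2. N2 is joined to C5, which bears the hydroxyl group, and C5 is doubly bonded to C8, which bears one methyl group and one hydrogen. The product is `C[C:4]1(C)[N:2]=[C:5](O)[C@@H:8]1C`. To get there, the chain ends must meet: C4-C8 forms. Inside the chain, C4-N2 drops to a single bond, C5-N2 rises to a double bond, and C5-C8 drops to a single bond. One bond forms and none breaks.

A sceptic wants a convention settled ahead of any number. From where is the barrier counted, in which kind of energy, and with which method were the structures found? For what comes next, barriers are counted from the minimum at the reactant end of the path; unless something else is named they are given in electronic energy, in the gas phase, at B3LYP-D3(BJ)/def2-SVP.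

How high is the saddle point, then, with the method that located it? The optimised structures yield a 40.5 kcal/mol barrier in electronic energy above the minimum at the reactant end of the path at B3LYP-D3(BJ)/def2-SVP in the gas phase. And where does the product end of the path lie? The same treatment returns a reaction energy of 2.6 kcal/mol in electronic energy between the minima at the two ends of the path at B3LYP-D3(BJ)/def2-SVP in the gas phase.

One number from one method is one number. What does the dispersion term contribute to it? Single points with that term left out yield a 41.2 kcal/mol barrier in electronic energy above the minimum at the reactant end of the path at B3LYP/def2-SVP//B3LYP-D3(BJ)/def2-SVP in the gas phase. Set beside the first value, at B3LYP-D3(BJ)/def2-SVP, in electronic energy, the D3(BJ) dispersion term moves the barrier, counted from the minimum at the reactant end of the path, by 0.7 kcal/mol, which counts as about the same. For the two ends of the path, this level has a reaction energy of 2.9 kcal/mol in electronic energy between the minima at the two ends of the path at B3LYP/def2-SVP//B3LYP-D3(BJ)/def2-SVP in the gas phase.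

What remains to be asked is what a differently built level makes of the same structures. The single points there come to a 40.9 kcal/mol barrier in electronic energy above the minimum at the reactant end of the path at ωB97M-V/def2-TZVP//B3LYP-D3(BJ)/def2-SVP in the gas phase. For the product end they return a reaction energy of -1.8 kcal/mol in electronic energy between the minima at the two ends of the path at ωB97M-V/def2-TZVP//B3LYP-D3(BJ)/def2-SVP in the gas phase. How large is the shift in the barrier against the level of the geometries? On that count, in electronic energy in the gas phase, the change from B3LYP-D3(BJ)/def2-SVP to ωB97M-V/def2-TZVP//B3LYP-D3(BJ)/def2-SVP moves the barrier, counted from the minimum at the reactant end of the path, by 0.4 kcal/mol, which counts as about the same.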